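The ethyl member: `CC[S@@:8]([CH2:7][CH:1]=[CH2:5])=[O:2]>>CC[S:8][O:2][CH2:5][CH:1]=[CH2:7]`. The 4-chlorophenyl member: `Clc1ccc([S@:8]([CH2:7][CH:1]=[CH2:5])=[O:2])cc1>>Clc1ccc([S:8][O:2][CH2:5][CH:1]=[CH2:7])cc1`. Read from left to right, both reactions drawn here are of one class: each is a [2,3]-sigmatropic rearrangement of an allylic sulfoxide or selenoxide (the Mislow-Evans type).

Both reactants share one frame: sulfur S8 carries the oxygen O2 through a bond drawn double and also carries an allyl chain, which runs from the methylene carbon C7 over C1 to the terminal alkene carbon C5. The same change is drawn in both reactions. C5-O2 forms, joining the oxygen to the terminal carbon of the chain, and C7-S8 breaks, detaching the chain from sulfur at its other end. In the same step, C1-C7 rises to a double bond, while C5-C1 and S8-O2 each drop to a single bond. The reacting atoms S8, O2, C5, C1 and C7 form a ring of five atoms at the transition state. The one group that is changed is the remaining substituent on S8, an atom of the breaking bond. The ethyl member has an ethyl group there, bound through its methylene carbon; the 4-chlorophenyl member has a benzene ring bound directly to S8, with chlorine para to sulfur. In each product, that group and O2 are the two neighbours of S8, and O2 links S8 to C5 of an allyl chain whose double bond now lies between C1 and C7.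

For either member a barrier is the height above the reactant at its lowest located minimum; two barriers that lie 1.0 kcal/mol or less apart count as too close to call; all barriers here come from one level, B3LYP-D3(BJ)/def2-SVP, in the gas phase; both kinds of energy are computed on one set of geometries, optimised at B3LYP-D3(BJ)/def2-SVP, with the harmonic frequencies from there; for the free energies every molecule counts as an ideal gas at 1 atm and 298.15 K. The barriers in electronic energy are 13.6 kcal/mol for the ethyl member and 11.4 kcal/mol for the 4-chlorophenyl member; the 4-chlorophenyl member's is the lower by 2.2 kcal/mol. The ethyl member comes to a barrier of 13.9 kcal/mol in free energy, the 4-chlorophenyl member to one of 11.6 kcal/mol; between the two lies a gap of 2.3 kcal/mol, the 4-chlorophenyl member being the lower. The ethyl member's barrier moves by +0.3 kcal/mol from electronic energy to free energy, the 4-chlorophenyl member's by +0.2 kcal/mol; the 4-chlorophenyl member's barrier less the ethyl member's makes a gap of -2.2 kcal/mol before the change and of -2.3 kcal/mol after, a move of 0.1 kcal/mol. With 156 pairs of 125 reactions of this class counted, a barrier's move has a median size of 0.3 kcal/mol, a gap's move one of 0.4 kcal/mol, and eight of ten gaps move by no more than 0.9 kcal/mol; where the gap is called in electronic energy, in 86 pairs, the order holds in free energy in 76, turns in none and is too close to call in 10; this pair is among those counted. Where a further pair of the class comes in, the gap in electronic energy stands for the gap in free energy, give or take 0.9 kcal/mol in eight cases of ten; the barriers themselves move no further in this class: 0.3 kcal/mol in the median against 0.4 kcal/mol; none of these numbers says how accurate the harmonic treatment is. With 0.1 kcal/mol, the move of this pair's gap lies within the allowance of 0.9 kcal/mol; and the order stands: the lower barrier is the 4-chlorophenyl member's in electronic energy and in free energy.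

How often such an estimate holds was counted on some computed cases of the class; for further cases it may hold less often.

Outside that comparison, on the same geometries, the more reliable ωB97M-V/def2-TZVP gives electronic barriers of 26.6 kcal/mol for the ethyl member and 23.8 kcal/mol for the 4-chlorophenyl member.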